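How far along its path does the saddle point of this step lie, and where does that place the step among its like?

The structures as drawn, `C[Se@@:5](=[O:1])[CH2:4][CH2:3]c1cccc(Cl)c1>>C[Se:5][OH:1].Clc1cccc([CH:3]=[CH2:4])c1`, put three groups on the selenium atom Se5 of the reactant: a methyl group, the doubly bonded oxygen O1 and the methylene carbon C4. C4 carries two hydrogens and is joined to C3. C3 is a second methylene carbon: one of its two hydrogens is the named H3, and its remaining substituent is an aryl ring. That ring carries one chlorine, meta to the side chain. The named atoms thus read along the connectivity as O1 on Se5, Se5 on C4, C4 on C3 and H3 on C3. Se5 is drawn as a stereocentre in the reactant.

The step drawn here, read from left to right, is a selenoxide syn elimination.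

Reading across the arrow, one molecule goes to two, and all of them are drawn uncharged. One new bond forms, H3-O1, between two atoms that are not joined in the reactant: H3 passes from carbon to oxygen. Two bonds break, H3-C3 and C4-Se5. C3-C4 rises to a double bond, and O1-Se5 drops to a single bond. The selenium fragment departs with everything it held except C4: the methyl group stays on Se5, and O1 stays on Se5 and now carries H3. The small product, `C[Se:5][OH:1]`, is therefore a methyl group and a hydroxyl group on one selenium atom. The other product, `[CH2:4]=[CH:3]c1cccc(Cl)c1`, is the meta-chlorostyrene: C3 has kept its aryl ring and its other hydrogen, and C4 has kept its two hydrogens, which makes C4 the terminal carbon of a vinyl group. The aryl ring and its chlorine are drawn alike on both sides of the arrow. The stereocentre mark on Se5 is gone in the product.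

At B3LYP-D3(BJ)/def2-SVP in the gas phase: electronic energies, counted from the minimum at the reactant end of the path; a bond's progress is the share made of its change in Wiberg bond order between the path's two ends. 18.3 kcal/mol is the barrier, -6.2 kcal/mol the reaction energy. At the saddle point H3-O1 measures 1.28 Å (bond order 0.41), H3-C3 measures 1.34 Å (bond order 0.47) and C4-Se5 measures 2.37 Å (bond order 0.54). There the three forming and breaking bonds have come 45% of their way on the mean; in its class, 35 steps computed alike, the median is 46% and eight of ten lie between 44% and 48%: this step lies at the lower edge of that span, within a point of its end. Up to a reaction energy of -6.7 kcal/mol, their median, these steps make up the more downhill half, with saddle points at a median of 46%; the other half at 47%: within a point of each other: in this class the two halves do not part; this step is of the less downhill half. Beside two other classes computed alike, from the most downhill on, each with its median reaction energy and the median of how far the bonds have come at its saddle points: 206 steps of the kind a loss of carbon dioxide from a dioxazolone to an isocyanate (the Lossen type): -46.1 kcal/mol, 45%; this step's own class, 35 steps: -6.7 kcal/mol, 46%; 209 steps of the kind a [1,5]-sigmatropic shift of a silyl group around a cyclopentadiene ring: +1.8 kcal/mol, 51%. In this step's class the bonds have come within 2 points of the class's median in eight of ten or more of the steps: so much to allow for on a next step of the class.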